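Faced with `FC(F)(F)c1cccc[n:8]1.C[C@:9]1(C(F)(F)F)[O:6][O:2]1>>FC(F)(F)c1cccc[n+:8]1[O-:6].C[C:9](C(F)(F)F)=[O:2]`, the forecaster thought at once that a single oxygen atom would pass from the dioxirane to the pyridine nitrogen. The step drawn here, read from left to right, is an oxidation of a pyridine at nitrogen to its N-oxide by a dioxirane. Names for later: partner A is `FC(F)(F)c1cccc[n:8]1`, which bears N8, and partner B is `C[C:9]1(C(F)(F)F)[O:6][O:2]1`, which bears O2, O6 and C9.

Reading the drawing for myself. In partner A the nitrogen N8 is a ring atom, and the trifluoromethyl group stands on the ring carbon next to it. Partner B is a three-membered ring of one carbon and two oxygens. C9 carries a methyl group and a trifluoromethyl group, and O2 and O6 are bonded to each other and each to C9. As drawn, N8-O6 forms, O6-O2 breaks and O6-C9 breaks. On the product side O6 is bonded to N8, and O2-C9 rises to a double bond.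

Now the forecaster's line of thought. The forecaster pictured the lone pair on N8 attacking O6 from the back, along the axis of O6-O2. It reasoned that O6-O2 would open as N8-O6 grew, and that the loss of O6-C9 would trail well behind. On the energy side it expected two opposite pulls. The trifluoromethyl group on C9 should make the dioxirane a strongly electrophilic oxidant and should bring the barrier down. The trifluoromethyl group beside N8 should deplete the nitrogen lone pair and should push the barrier up. The forecaster judged that oxygen transfers of this kind should be facile. The forecaster inferred its figure for the barrier from that balance. For the saddle point the forecaster expected O6-O2 to carry the main stretch. O6-C9 should stay close to its starting length. The forecaster concluded that a partly opened O6-O2 and a partly made N8-O6 should give a central transition state overall.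

My questions for the calculation, in order: what do the bonds do, where does the charge go, how high is the climb? The path runs in one stage, and the saddle point has a single imaginary frequency of 522i cm-1.

Start with the peroxide bond, where the optimised structures have O6-O2 at 1.50 Å at the reactant end of the path and O6-O2 at 1.97 Å at the transition state. The forecast of 1.92 Å for O6-O2 was 0.05 Å too short, which counts as a hit. The carbon-oxygen bond of the ring comes with O6-C9 at 1.38 Å at the reactant end of the path and O6-C9 at 1.50 Å at the transition state. The forecast of 1.43 Å for O6-C9 was 0.07 Å too short, which counts as a hit. On the nitrogen side the saddle point has N8-O6 at 1.75 Å, and the path ends with N8-O6 at 1.27 Å at the product end of the path. In the motion across the saddle point, of the stretching of the three forming and breaking bonds in the imaginary mode, N8-O6 makes up 44%, and of the stretching of the three forming and breaking bonds in the imaginary mode, O6-O2 makes up 35%.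

Yardstick for the next part: by bond order is meant the Wiberg bond order in the IAO basis, by charge the IAO charge, at B3LYP-D3(BJ)/def2-SVP. The reacting bonds carry N8-O6 with a bond order of 0.55 at the transition state, O6-O2 with a bond order of 0.41 and O6-C9 with a bond order of 0.75. Beside them stands O2-C9 with a bond order of 1.22. N8-O6 stands at 43% of its change in bond order, and O6-O2 stands at 58% of its change in bond order. O6-C9 stands at 20% of its change in bond order. At the transition state, N8-O6 is less advanced than O6-O2. Along the path O6-C9 lags behind O6-O2. On average the three forming and breaking bonds stand at 40% of their change in bond order at the transition state, with a synchronicity of 0.75 at the transition state. On the shape of the saddle point: the blind forecast that the transition state would be central holds: the saddle point is central.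

Where the charge goes: partner A has given up 0.51 e of charge at the transition state, and partner B has taken up 0.51 e of charge at the transition state. Atom by atom, the nitrogen shows N8 with a charge of -0.27 e at the reactant end of the path and N8 with a charge of 0.01 e at the transition state. The oxygen that stays behind shows O2 with a charge of -0.23 e at the reactant end of the path and O2 with a charge of -0.47 e at the transition state. For the frontier orbitals, the gap from the HOMO of partner A to the LUMO of partner B at B3LYP-D3(BJ)/def2-SVP, 6.2 eV, is smaller than the gap from the HOMO of partner B to the LUMO of partner A at B3LYP-D3(BJ)/def2-SVP, 6.7 eV.

Energy comes at the end of these notes. Here the level is M06-2X/def2-TZVP//B3LYP-D3(BJ)/def2-SVP in the gas phase, energies are told in electronic energy and a barrier is measured from the separated molecules, save where something else is named. The whole step carries a -23.7 kcal/mol reaction energy at M06-2X/def2-TZVP//B3LYP-D3(BJ)/def2-SVP in the gas phase, in electronic energy, between the separate, relaxed molecules of the two sides. For the climb itself, with the saddle point and the minima on both sides kept as optimised at B3LYP-D3(BJ)/def2-SVP, the barrier in electronic energy above the separated molecules in the gas phase comes to 7.8 kcal/mol at B3LYP-D3(BJ)/def2-SVP, 12.5 kcal/mol at PBE0-D3(BJ)/def2-SVP, 15.8 kcal/mol at PBE0-D3(BJ)/def2-TZVP, 19.6 kcal/mol at ωB97M-V/def2-TZVP and 23.0 kcal/mol at M06-2X/def2-TZVP. The blind forecast of 15.0 kcal/mol for the barrier in electronic energy above the separated molecules at M06-2X/def2-TZVP//B3LYP-D3(BJ)/def2-SVP in the gas phase was 8.0 kcal/mol too low.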